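`C=C[C:7](C(=O)OC)=[N+:5]=[N-:9].FC(F)(F)[C:2]#[CH:8]`

Bonds first. C7-C8 forms and N9-C2 forms; nothing is broken outright. The reaction as drawn is `C=C[C:7](C(=O)OC)=[N+:5]=[N-:9].FC(F)(F)[C:2]#[CH:8]>>C=C[C@@:7]1(C(=O)OC)[N:5]=[N:9][C:2](C(F)(F)F)=[CH:8]1`. One molecule is the diazo compound `C=C[C:7](C(=O)OC)=[N+:5]=[N-:9]`: C7 carries a vinyl group and a methyl ester group and is double-bonded to N5, which bears the formal positive charge, and N5 is double-bonded to the terminal N9, which bears the formal negative charge. The other molecule is the alkyne `FC(F)(F)[C:2]#[CH:8]`: C2 carries the trifluoromethyl group and C8 carries the hydrogen.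

Reading the drawings across the arrow: C7-N5 drops to a single bond, and the triple bond C8-C2 is drawn as a double bond in `C=C[C@@:7]1(C(=O)OC)[N:5]=[N:9][C:2](C(F)(F)F)=[CH:8]1`. C7 ends up with four single bonds, to the vinyl group, the ester group, N5 and C8, so it is a stereocentre. The formal charges on the two nitrogens are gone. The product holds a ring of five atoms.

At the saddle point the reacting atoms C7, N5, N9, C2 and C8 form a ring of five atoms, and the ester carbonyl group is s-trans to the reacting C7-N5 double bond. The saddle point and the minima on both sides were optimised at B3LYP-D3(BJ)/def2-SVP in the gas phase; the two other levels are single points on those geometries.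

Questions for these notes: how high is the barrier at the level of the geometries? What does going to each of the other two levels do to that number? What are the reaction energies?

Convention, said once: unless something else is named, an energy here is an electronic energy at B3LYP-D3(BJ)/def2-SVP in the gas phase, and a barrier is counted from the separated molecules.

Shifts before absolute values, with the small basis set taken as the opening case. According to the single points, going from B3LYP-D3(BJ)/def2-SVP to PBE0-D3(BJ)/def2-SVP//B3LYP-D3(BJ)/def2-SVP, in electronic energy in the gas phase, moves the barrier, counted from the separated molecules, by 0.9 kcal/mol, which counts as about the same. For the triple-zeta single points, going from B3LYP-D3(BJ)/def2-SVP to PBE0-D3(BJ)/def2-TZVP//B3LYP-D3(BJ)/def2-SVP, in electronic energy in the gas phase, raises the barrier, counted from the separated molecules, by 1.4 kcal/mol.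

Now the barriers themselves, same order of levels. Computed values: on the geometries optimised at B3LYP-D3(BJ)/def2-SVP, the saddle point's and those of the minima on both sides, the barrier in electronic energy above the separated molecules in the gas phase comes to 12.4 kcal/mol at B3LYP-D3(BJ)/def2-SVP, 11.5 kcal/mol at PBE0-D3(BJ)/def2-SVP and 13.8 kcal/mol at PBE0-D3(BJ)/def2-TZVP.

Reaction energies, kept apart from the barriers. The level of the geometries yields a reaction energy in electronic energy between the separate, relaxed molecules of the two sides at B3LYP-D3(BJ)/def2-SVP in the gas phase that comes to -42.5 kcal/mol. Next in the order of levels comes a reaction energy in electronic energy between the separate, relaxed molecules of the two sides at PBE0-D3(BJ)/def2-SVP//B3LYP-D3(BJ)/def2-SVP in the gas phase that comes to -50.8 kcal/mol. The remaining entry is a reaction energy in electronic energy between the separate, relaxed molecules of the two sides at PBE0-D3(BJ)/def2-TZVP//B3LYP-D3(BJ)/def2-SVP in the gas phase that comes to -46.7 kcal/mol.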